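A: The forecaster thought at once of the rings. In `C[C:3](C)=[C:2](C)O[CH:5]=[O:9]` the alkene carbon C2 and the formyl carbon C5 are joined through one ester oxygen, and nothing else lies between them. The new bond C2-C5 therefore closes a three-membered ring. The new bond C3-O9 closes a four-membered ring that shares the C2-C5 edge with it. The forecaster judged such a bicyclic frame, `CC1(C)OC2OC21C`, to be very costly in energy.

B: So the four reacting atoms are C2, C3, O9 and C5, and they make up the ring of the transition state. What did the forecaster make of the electronic side?

A: It reasoned that the pairing of the termini was mismatched. In the forecaster's view the natural polar route would send C3 toward the carbonyl carbon. The forecaster also argued that a four-center closure of a double bond onto a carbonyl would have no favorable orbital route in the ground state. The methyl groups, it thought, would offer no compensation.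

B: And from that, what for the barrier and the transition state?

A: The forecaster concluded that the climb would be very high. It reasoned that a step so costly in energy should have a late transition state, with a geometry already like that of the product.

B: And the two forming distances?

A: The forecaster expected the carbon-carbon contact to be the more advanced one, since the short tether would enforce it most tightly. The carbon-oxygen contact was expected to trail somewhat, with the two distances not far apart.

B: Then let us go to the geometry. What does the saddle point look like?

A: The calculation gives C2-C5 at 1.56 Å and C3-O9 at 2.23 Å at the transition state. For reference, the bicycle itself has a C2-C5 distance of 1.46 Å at the product end of the path and a C3-O9 distance of 1.48 Å.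

B: Distances alone do not tell how much bonding there is. Which measure do you use?

A: A word on terms: by bond order is meant the Wiberg bond order in the IAO basis, by charge the IAO charge, at B3LYP-D3(BJ)/def2-SVP. On that measure the bond order of C2-C5 at the transition state, 0.73, is larger than that of C3-O9, 0.28. The calculation also finds that C2-C5 has covered 76% of the way to its product bond order at the transition state, while C3-O9 has covered 32% of the way to its product bond order.

B: What about the two bonds that are drawn double in the reactant?

A: The calculation gives C2-C3 with a bond order of 1.07 at the transition state and C5-O9 with a bond order of 1.32.

B: Does charge build up at the open end, on C3 and O9?

A: At the start the calculation puts 0.00 e on C3 at the reactant end of the path and -0.42 e on O9. At the saddle point it puts 0.28 e on C3 at the transition state and -0.59 e on O9.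

B: Is there any separate event along the path?

A: According to the calculation, along the path the bonds change in one stage. Over both new bonds, on average the two forming bonds stand at 54% of their change in bond order at the transition state.

B: Now the energies. Under which convention?

A: Here energies are given in electronic energy at M06-2X/def2-TZVP//B3LYP-D3(BJ)/def2-SVP in the gas phase, unless something else is named, and a barrier is counted from the minimum at the reactant end of the path. The calculation gives a 77.8 kcal/mol barrier in electronic energy above the minimum at the reactant end of the path at M06-2X/def2-TZVP//B3LYP-D3(BJ)/def2-SVP in the gas phase.

B: How much does that depend on the functional?

A: By the calculation, the same saddle point gives a barrier in electronic energy above the minimum at the reactant end of the path in the gas phase of 76.7 kcal/mol at B3LYP-D3(BJ)/def2-SVP, 75.2 kcal/mol at ωB97M-V/def2-TZVP and 77.8 kcal/mol at M06-2X/def2-TZVP.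

B: And the cost of the bicycle itself?

A: The calculation gives a reaction energy of 34.2 kcal/mol in electronic energy between the minima at the two ends of the path at M06-2X/def2-TZVP//B3LYP-D3(BJ)/def2-SVP in the gas phase.

B: Then item by item. The barrier to begin with.

A: On the barrier: the blind forecast of 68.0 kcal/mol for the barrier in electronic energy above the minimum at the reactant end of the path at M06-2X/def2-TZVP//B3LYP-D3(BJ)/def2-SVP in the gas phase came out 9.8 kcal/mol too low.

B: The carbon-carbon distance?

A: On C2-C5: the blind forecast of 1.85 Å for C2-C5 at the transition state came out 0.29 Å too long.

B: The carbon-oxygen distance?

A: On C3-O9: the forecast of 1.95 Å for C3-O9 came out 0.28 Å too short.

B: And the position of the transition state?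

A: On the position: the blind forecast that the transition state would be late does not hold: this is a central transition state.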